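`CC(C)(c1cccc(Cl)c1)[C:1]#[CH:3].C[S:2][OH:9]>>CC(C)(c1cccc(Cl)c1)/[CH:1]=[CH:3]/[S@:2](C)=[O:9]`

`CC(C)(Br)[C:1]#[CH:3].C[S:2][OH:9]>>CC(C)(Br)/[CH:1]=[CH:3]/[S@@:2](C)=[O:9]`

The pair shown is made of two reactions of a single class: each time, from left to right as drawn, a syn addition of a sulfenic acid to an alkyne over five centres, giving the vinyl sulfoxide.

Both reactions have the same partner in the sulfenic acid `C[S:2][OH:9]`, in which S2 bears a methyl group and O9, and O9 bears H9. The other partner on the left-hand side is in both cases a terminal alkyne, with C3 as the end carbon and C1 bonded to a carbon that has no label: `C#CC(C)(C)c1cccc(Cl)c1` in the 3-chlorophenyl member and `C#CC(C)(C)Br` in the bromo member. One molecule stands on each right-hand side, `C[S@](=O)/C=C/C(C)(C)c1cccc(Cl)c1` for the 3-chlorophenyl member and `C[S@@](=O)/C=C/C(C)(C)Br` for the bromo member.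

The changes between the two sides are common to both members. C1-H9 forms and C3-S2 forms, giving the right-hand side two bonds that the left-hand side lacks. O9-H9 breaks and S2-O9 goes from a single to a double bond, which leaves O9 as the sulfoxide oxygen on S2. C1-C3, drawn as a triple bond on the left-hand side, is a double bond on the right-hand side, with S2 and the unlabelled carbon drawn trans across it.

The one changed group stands on that unlabelled carbon, beside its two methyl groups: a 3-chlorophenyl group in the 3-chlorophenyl member, a bromine atom in the bromo member. On each side the group is attached to the atom next to C1, two bonds from C1 and three from C3.

Two reaction energies within 1.0 kcal/mol of each other are too close to call; otherwise the more negative one is named as the lower; neither the kind of energy nor the level changes: each number is an electronic reaction energy at B3LYP-D3(BJ)/def2-SVP; for both members the reaction energy is taken between the separate, relaxed molecules of the two sides, right-hand side less left-hand side; structures are not part of the comparison: reactants and products are the gas-phase ones in both media.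

The 3-chlorophenyl member's reaction energy in the gas phase amounts to -26.5 kcal/mol, the bromo member's to -27.8 kcal/mol; the bromo member's reaction energy is the lower of the two, by 1.3 kcal/mol.

In a conductor-like polarizable continuum model of toluene the reaction energy of the 3-chlorophenyl member is -26.5 kcal/mol and that of the bromo member -27.8 kcal/mol, so that the bromo member lies 1.3 kcal/mol lower.

On paper, the bromo member's reaction forwards and the 3-chlorophenyl member's backwards add up to an exchange, whose energy is the bromo member's reaction energy less the 3-chlorophenyl member's.

Putting the conductor-like model of toluene in place of the gas phase shifts the 3-chlorophenyl member's reaction energy by 0.0 kcal/mol and the bromo member's by 0.0 kcal/mol: the difference stays at -1.3 kcal/mol, the same to the tenth.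

From 200 reactions of this class 279 pairs were formed and counted: the median shift of a reaction energy is 0.6 kcal/mol in size, the median change of a difference 0.3 kcal/mol; eight in ten differences change by 0.5 kcal/mol or less; for the 191 pairs that can be ranked in the gas phase, the ranking in the conductor-like model of toluene is the same in 181, reversed in none and too close to call in 10; this pair is one of the pairs counted for the class.

For a pair of the class that was not counted, estimate the difference in the conductor-like model of toluene by the one in the gas phase; eight times out of ten the two lie within 0.5 kcal/mol; the ranking is kept in 181 of 191 ranked pairs; a difference changes by 0.3 kcal/mol in the median, a reaction energy on its own shifts by 0.6 kcal/mol: at least twice as much; what is measured is the change of medium, not the error of the continuum model.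

The rule holds exactly here: the difference is the same to the tenth at both settings; the bromo member stays the lower member, in the gas phase and in the conductor-like model of toluene.

How often such an estimate holds was counted on some computed cases of the class; for further cases it may hold less often.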